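`COc1ccccc1[C@H:4]([C:3]#[CH:9])[O:6][CH:2]=[CH2:1]`

Start with what hangs on the reacting atoms. C4 is a benzylic carbon: it carries one hydrogen, an aryl ring with a methoxy group ortho to the point of attachment, an ethynyl group through C3, and the oxygen O6. O6 in turn carries a vinyl group, with C2 next to the oxygen and C1 as the methylene end. At the other end of the ethynyl group stands C9, a terminal alkyne carbon with its own hydrogen. The reaction as drawn is `COc1ccccc1[C@H:4]([C:3]#[CH:9])[O:6][CH:2]=[CH2:1]>>COc1ccccc1[CH:4]=[C:3]=[CH:9][CH2:1][CH:2]=[O:6]`.

Read along the chain from one end: C1, C2, O6, C4, C3, C9. That is six atoms, with a double bond at one end and a triple bond at the other, and the two outer carbons, C1 and C9, are the ones bonded to each other in the product. Both sides hold the same atoms, so this is an isomerisation: nothing comes in, nothing leaves, and neither side has a formal charge.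

Set the two drawings side by side and the bookkeeping is plain. C1-C9 forms, a new carbon-carbon link. O6-C4 breaks, and the oxygen parts from the benzylic carbon. The oxygen stays on C2, where C2-O6 rises to a double bond, and the vinyl ether end has become an aldehyde. C1-C2 drops to a single bond, and C1 is now a methylene between C2 and C9. At the other end C4-C3 rises to a double bond and C3-C9 drops to a double bond, which makes C3 the middle carbon of an allene. The aryl ring and its methoxy group stay on C4 untouched, and C4 and C9 each keep their hydrogen. C4 carries a stereo mark in the reactant as drawn and none in the product.

One step links the two drawings, and at its saddle point the reacting atoms form a ring of six atoms.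

Energies are electronic, at B3LYP-D3(BJ)/def2-SVP; the barrier is counted from the minimum at the reactant end of the path; each number in a solvent rests on single points at the gas-phase geometries and is set against the gas phase; 0.5 kcal/mol or less counts as about the same. For this step the calculation finds a barrier of 22.3 kcal/mol in the gas phase. In the conductor-like model acetonitrile lowers the barrier by 0.3 kcal/mol and toluene lowers it by 0.1 kcal/mol: both count as about the same as in the gas phase. In SMD acetonitrile lowers the barrier by 0.5 kcal/mol and toluene lowers it by 0.8 kcal/mol: the first counts as about the same as in the gas phase. For toluene SMD leaves the barrier 0.7 kcal/mol below the conductor-like model's, the larger of the two gaps between the models. By charge is meant the IAO charge. The labelled atoms are C1 and C2 of the vinyl group, the ether oxygen O6, the benzylic carbon C4, and C3 and C9 of the ethynyl group; at them C1-C9 forms, O6-C4 breaks, C2-O6 and C4-C3 rise to double bonds, C1-C2 drops to a single bond and C3-C9 drops to a double bond. The labelled atoms bear about as much charge, whatever its sign, at the transition state as at the reactant end of the path. Of every 100 steps computed alike whose labelled atoms bear about as much charge, signs aside, at the transition state, acetonitrile in the conductor-like model lowers the barrier in 51, leaves it about the same in 33 and raises it in 16: this step is one of the 33 with about the same barrier; in SMD acetonitrile leaves this step's barrier about the same. With the geometries unchanged, a better level, ωB97M-V/def2-TZVP, gives this step a gas-phase barrier of 29.4 kcal/mol.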